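Which bonds have to be made and which broken can be read from the labelled drawing: `C[CH2:9][OH:3].Brc1ccc([N:1]=[CH2:5])cc1>>C[CH:9]=[O:3].Brc1ccc([NH:1][CH3:5])cc1`. The step drawn here, read from left to right, is an uncatalysed transfer of two hydrogens from an alcohol to an imine. H9-C5 and H3-N1 have to be made, and H9-C9 and O3-H3 have to be broken. The alcohol is ethanol, `C[CH2:9][OH:3]`. Its C9 carries a methyl group, H9, a second hydrogen and O3, and O3 carries H3. The imine is `[CH2:5]=[N:1]c1ccc(Br)cc1`. Its C5 is a methylene end with a double bond to N1, and N1, which bears no hydrogen, is bonded to a benzene ring. A bromine stands on the ring carbon para to N1. H9 passes from C9 to C5, and H3 passes from O3 to N1. C9 and O3, the two atoms that give up hydrogen, are bonded to each other, as are C5 and N1, the two that take it up. C9-O3 rises to a double bond, and the ethanol has become acetaldehyde, `C[CH:9]=[O:3]`. C5-N1 drops to a single bond, and the imine has become the amine `[CH3:5][NH:1]c1ccc(Br)cc1`, in which C5 is a methyl group with the former H9 as its third hydrogen and N1 bears the former H3. Barriers are told in electronic energy, at B3LYP-D3(BJ)/def2-SVP; nothing was optimised in a solvent model: the gas-phase geometries are kept, and the energy in such a model is computed on them as they are; a barrier is counted from the separated molecules. For this step a barrier of 15.8 kcal/mol in the gas phase stands beside one of 17.5 kcal/mol in a conductor-like polarizable continuum model of acetonitrile: the change of medium shifts the barrier by +1.7 kcal/mol. Looking at all 167 counted steps of this class, the shifts centre on a median of +1.3 kcal/mol, with eight of ten inside +0.6 kcal/mol to +1.9 kcal/mol; this step, itself counted, lies within that span. Should a further step of the class come up, the barrier in the conductor-like model of acetonitrile is estimated as the one in the gas phase plus 1.3 kcal/mol; the margin on that is 0.7 kcal/mol (so far does the span reach from its median); the margin speaks of the shift alone and leaves open whether the continuum model is right; at 0.7 kcal/mol the margin is over half of the median's 1.3 kcal/mol: the rule says which way the barrier shifts rather than how far. On the present step 15.8 kcal/mol plus 1.3 kcal/mol comes out at 17.1 kcal/mol, beside 17.5 kcal/mol computed in the conductor-like model of acetonitrile; the two lie 0.4 kcal/mol apart, inside the margin; with nothing added the gap would be 1.7 kcal/mol. With the geometries unchanged, a better level, ωB97M-V/def2-TZVP, gives this step a gas-phase barrier of 27.2 kcal/mol.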